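A methyl group sits on the one ring carbon and a substituted phenyl group sits on a ring nitrogen in this reaction: `C[c:2]1[n:1][n:4][n:8](-c2cccc(-c3ccccn3)c2)[n:3]1>>C[C:2]#[N+:3][N-:8]c1cccc(-c2ccccn2)c1.[N:1]#[N:4]`. The step drawn here, read from left to right, is a loss of dinitrogen from a 2,5-disubstituted tetrazole to a nitrile imine.

As a bench chemist I start with the reactant, `C[c:2]1[n:1][n:4][n:8](-c2cccc(-c3ccccn3)c2)[n:3]1`. It has a five-membered ring of one carbon and four nitrogens, running C2, N1, N4, N8, N3 and back to C2. C2 bears the methyl group and has N1 and N3 as its ring neighbours. N8 bears the phenyl ring, joined directly through a carbon-nitrogen bond, and has N4 and N3 as its ring neighbours. N1, N4 and N3 carry no substituent. The phenyl ring has a second group of its own, a pyridine ring, which stands meta to the bond to N8 and is joined through the pyridine carbon next to the pyridine nitrogen. None of the atoms of these two outer rings is labelled, and both come through the step unchanged as drawn.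

Two ring bonds break, C2-N1 and N8-N4. No new pair of atoms becomes bonded in this step. The neighbouring atoms N1 and N4 leave as dinitrogen, `[N:1]#[N:4]`, with N4-N1 drawn as a triple bond. The five-membered ring is gone, and what stays is the open chain `C[C:2]#[N+:3][N-:8]c1cccc(-c2ccccn2)c1`. In it C2-N3 is drawn as a triple bond, N3 bears a formal positive charge and N8 bears a formal negative charge, while C2 keeps its methyl group and N8 keeps its phenyl ring.

Gas phase, electronic energies, barriers from the reactant at its lowest located minimum; the geometries come from B3LYP-D3(BJ)/def2-SVP. This step's barrier reads 39.5 kcal/mol at B3LYP-D3(BJ)/def2-SVP and 36.1 kcal/mol at B3LYP-D3(BJ)/def2-TZVP, a move by -3.4 kcal/mol. Over 171 steps of the class, computed alike, that change has a median of -3.5 kcal/mol; its middle eight tenths run from -3.8 kcal/mol to -3.1 kcal/mol: this step lies inside that span. What to allow for on a next step of this class computed alike: 0.4 kcal/mol around the barrier at B3LYP-D3(BJ)/def2-SVP with the class's median added, as in eight of ten or more of these steps. For this step too the sum came within the allowance: 36.0 kcal/mol, 0.1 kcal/mol from its barrier at B3LYP-D3(BJ)/def2-TZVP; without the median added the miss is 3.4 kcal/mol; this step is one of the 171 steps counted.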